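`C[CH:4](C#N)[C:6]#[N:2]`

Two bonds have to change, C4-N2, which forms, and C4-C6, which breaks: `C[CH:4](C#N)[C:6]#[N:2]>>C[C@@H:4](C#N)[N+:2]#[C-:6]`. The class of this step gathers steps that start from one molecule, drawn from two public data sets and recomputed at one level, in each of which, as here, a carbon-nitrogen bond forms and a carbon-carbon bond breaks. For the class it counts which bonds change and which of them share an atom, nothing else in the molecule; no member has more than 10 non-hydrogen atoms.

The reactant is a neutral open-chain dinitrile of six non-hydrogen atoms, four carbons and two nitrogens. C4 is the carbon that carries one hydrogen, one methyl group and two cyano groups, and the remaining three hydrogens of the molecule sit on that methyl group. The two cyano groups are drawn alike, each bonded to C4 through its carbon, and one of them bears labels: its carbon is C6 and its nitrogen is N2. As drawn, C6 has two neighbours, C4 by a single bond and N2 by a triple bond. N2 is a terminal atom with C6 as its one neighbour, and the nitrogen of the unlabelled cyano group is terminal in the same way.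

The product is an isomer of the reactant, an isocyanide. What is new in it is the single bond from C4 to N2. N2 now has two neighbours, C4 and C6, and carries a formal positive charge; C6 is now the terminal atom, triply bonded to N2, and carries a formal negative charge. These two charges cancel, and the molecule as a whole is neutral. C4 now bears four different substituents, hydrogen, methyl, cyano and isocyano, and the product is drawn as one enantiomer.

The two barriers told here count from the minimum at the reactant end of the path; in this class one molecule passes through the saddle point; all at B3LYP-D3(BJ)/def2-SVP, geometries and harmonic frequencies too, as an ideal gas at 298.15 K and 1 atm. To reach a free energy of activation the electronic barrier is corrected for zero-point energy, for thermal enthalpy and, through minus the temperature times its change, for entropy. -2.0 kcal/mol: that is the correction of this step, whose barrier is 63.0 kcal/mol in electronic energy and 61.0 kcal/mol in free energy. The class is counted over 250 steps: their median correction is -2.0 kcal/mol, and four in five of them fall between -3.3 kcal/mol and -1.3 kcal/mol; the step told here lies inside that range. The rule to carry over: electronic barrier less 2.0 kcal/mol gives the barrier in free energy, within 1.3 kcal/mol for at least four in five counted steps. 63.0 kcal/mol less 2.0 kcal/mol leaves 61.0 kcal/mol; computed: 61.0 kcal/mol; the gap, 0.0 kcal/mol, lies inside the margin.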